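`COC/[C:8](C)=[S+:4]/[O-:9].COC(=O)[CH:7]=[CH2:3]`

On the sulfine, C8 carries a methyl group and a methoxymethyl group and is double-bonded to S4, which bears O9; S4 has a formal positive charge and O9 a formal negative one. On the alkene, C7 carries the methyl ester group, and the other alkene carbon, C3, is an unsubstituted methylene end. The reaction as drawn is `COC/[C:8](C)=[S+:4]/[O-:9].COC(=O)[CH:7]=[CH2:3]>>COC[C@@:8]1(C)[S:4][O:9][C@H:7](C(=O)OC)[CH2:3]1`. The step drawn here, read from left to right, is a 1,3-dipolar cycloaddition of a sulfine (a thiocarbonyl oxide) to an alkene. Two bonds form, C8-C3 and O9-C7. C8-S4 drops to a single bond, and C3-C7 drops to a single bond as well. The drawn product holds a five-membered ring of C8, S4, O9, C7 and C3.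

The forecaster reasoned that a sulfine was only a moderately polarized dipole. Forming the carbon-carbon bond at a quaternary centre should also cost some bending, and that cost should place the barrier in the middle of the range for such additions. The reaction was expected to be distinctly exothermic because a weak carbon-sulfur double bond would give way to strong carbon-carbon and carbon-oxygen single bonds. The weak sulfur-oxygen link kept in the ring and the lost dipole stabilization should temper that gain.

For the energies, the level is ωB97M-V/def2-TZVP//B3LYP-D3(BJ)/def2-SVP in the gas phase and the energies are given in electronic energy, unless something else is named; a barrier is counted from the separated molecules. The path computed for this step runs through the exo saddle point. The calculation gives a 21.1 kcal/mol barrier in electronic energy above the separated molecules at ωB97M-V/def2-TZVP//B3LYP-D3(BJ)/def2-SVP in the gas phase. The blind forecast of 15.0 kcal/mol for the barrier in electronic energy above the separated molecules at ωB97M-V/def2-TZVP//B3LYP-D3(BJ)/def2-SVP in the gas phase was 6.1 kcal/mol too low. The same climb also comes out as a 27.8 kcal/mol barrier in electronic energy above the complex of the two partners at ωB97M-V/def2-TZVP//B3LYP-D3(BJ)/def2-SVP in the gas phase. The two zeros can also be compared on the level used for the geometries. Counted from the complex of the two partners the barrier in electronic energy at B3LYP-D3(BJ)/def2-SVP in the gas phase is 9.8 kcal/mol higher than counted from the separated molecules. Keep basis-set superposition in mind: with a double-zeta basis, partners that sit close use each other's basis functions, so the complex and the saddle point both come out a few kcal/mol too low relative to the separated molecules. The method and basis set are the next things to vary, on unchanged geometries. On the geometries optimised at B3LYP-D3(BJ)/def2-SVP, the saddle point's and those of the minima on both sides, the barrier in electronic energy above the separated molecules in the gas phase comes to 9.0 kcal/mol at B3LYP-D3(BJ)/def2-SVP, 18.5 kcal/mol at B3LYP-D3(BJ)/def2-TZVP, 8.8 kcal/mol at PBE0-D3(BJ)/def2-SVP, 23.6 kcal/mol at ωB97X-D/def2-TZVP and 21.1 kcal/mol at ωB97M-V/def2-TZVP. Three shifts against the geometry's own level spell this out. Going from B3LYP-D3(BJ)/def2-SVP to B3LYP-D3(BJ)/def2-TZVP//B3LYP-D3(BJ)/def2-SVP, in electronic energy in the gas phase, raises the barrier, counted from the separated molecules, by 9.5 kcal/mol. In the same comparison, going from B3LYP-D3(BJ)/def2-SVP to PBE0-D3(BJ)/def2-SVP//B3LYP-D3(BJ)/def2-SVP, in electronic energy in the gas phase, moves the barrier, counted from the separated molecules, by 0.2 kcal/mol, which counts as about the same. Last of the three, going from B3LYP-D3(BJ)/def2-SVP to ωB97X-D/def2-TZVP//B3LYP-D3(BJ)/def2-SVP, in electronic energy in the gas phase, raises the barrier, counted from the separated molecules, by 14.6 kcal/mol.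

What remains is where the step leads. The step has a -29.8 kcal/mol reaction energy in electronic energy between the separate, relaxed molecules of the two sides at ωB97M-V/def2-TZVP//B3LYP-D3(BJ)/def2-SVP in the gas phase. The blind forecast of -30.0 kcal/mol for the reaction energy in electronic energy between the separate, relaxed molecules of the two sides at ωB97M-V/def2-TZVP//B3LYP-D3(BJ)/def2-SVP in the gas phase was 0.2 kcal/mol too low, which counts as a hit. The path shows a -21.8 kcal/mol reaction energy in electronic energy between the minima at the two ends of the path at ωB97M-V/def2-TZVP//B3LYP-D3(BJ)/def2-SVP in the gas phase. The same path has a -26.4 kcal/mol reaction energy in electronic energy between the minima at the two ends of the path at B3LYP-D3(BJ)/def2-SVP in the gas phase.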